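Which groups sit on the reacting atoms of `C[N-:3][N+:6]#[C:2]C(F)(F)F.CC(=O)[C:7](C)=[CH2:8]>>CC(=O)[C@@:7]1(C)[C:2](C(F)(F)F)=[N:6][N:3](C)[CH2:8]1`? In `C[N-:3][N+:6]#[C:2]C(F)(F)F` a methyl group sits on N3 and a trifluoromethyl group on C2, and these two atoms are the ends of the chain N3, N6, C2. In `CC(=O)[C:7](C)=[CH2:8]` an acetyl group and a methyl group both sit on C7, while C8 is a methylene end that bears two hydrogens and nothing else.

As drawn, from left to right, this step is a 1,3-dipolar cycloaddition of a nitrile imine to an alkene.

What does each molecule bring to the step? The nitrile imine brings three atoms in a row, and it is neutral overall: N3 carries the formal negative charge, N6 carries the formal positive charge, and N6 is joined to C2 by a triple bond. The alkene brings the carbon-carbon double bond C7-C8. Its ketone carbonyl stands next to C7, and the carbon-oxygen double bond there is drawn the same on both sides of the arrow.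

Which bonds change between the labelled atoms? Two bonds form. C2-C7 forms between the carbon with the trifluoromethyl group and the carbon with the acetyl and methyl groups. N3-C8 forms between the methylated nitrogen and the methylene end. In the same step, C2-N6 drops to a double bond and C7-C8 drops to a single bond.

What is new in `CC(=O)[C@:7]1(C)[CH2:8][N:3](C)[N:6]=[C:2]1C(F)(F)F`? It has a ring of five members, closed by the two new bonds, and the formal charges on N3 and N6 are gone. C7 now bears four carbon substituents and is drawn as a stereocentre.

On geometries from B3LYP-D3(BJ)/def2-SVP throughout: electronic energies in the gas phase, with barriers from the complex of the two partners. Counted from the separated molecules this step's barrier at M06-2X/def2-TZVP is 9.2 kcal/mol: the two first bind to a complex 1.5 kcal/mol below them, and it is from that complex that the climb to the saddle point starts; so the barriers here count from it. The barrier of this step: 10.7 kcal/mol at M06-2X/def2-TZVP; 9.3 kcal/mol at ωB97M-V/def2-TZVP; the move, -1.4 kcal/mol. The class's own record, 285 steps computed alike: a median move of -1.0 kcal/mol, eight of ten from -1.4 kcal/mol to -0.5 kcal/mol: this step lies at the lower edge of that span. The barrier at M06-2X/def2-TZVP with the class's median added came within 0.5 kcal/mol of the barrier at ωB97M-V/def2-TZVP in eight of ten or more of these steps: allow for as much on a next step of the class. This step's own sum, 9.7 kcal/mol, misses its barrier at ωB97M-V/def2-TZVP by 0.4 kcal/mol: within the allowance; without the median added the miss is 1.4 kcal/mol; this step is itself among the 285 steps counted.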